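`O=C[C:6](C=O)=[S+:1][O-:4].CC(=O)[C:7]#[CH:9]`

Two formyl groups sit on C6 of `O=C[C:6](C=O)=[S+:1][O-:4]`, and that carbon is joined by a double bond to S1, which carries O4 and the formal positive charge, while O4 carries the negative one. In `CC(=O)[C:7]#[CH:9]` an acetyl group sits on C7, and C9, at the other end of the triple bond, carries a hydrogen. The step as drawn is `O=C[C:6](C=O)=[S+:1][O-:4].CC(=O)[C:7]#[CH:9]>>CC(=O)[C:7]1=[CH:9][C:6](C=O)(C=O)[S:1][O:4]1`. The step drawn here, read from left to right, is a 1,3-dipolar cycloaddition of a sulfine (a thiocarbonyl oxide) to an alkyne.

Reading across the arrow, C6-C9 forms and O4-C7 forms. C6-S1 drops to a single bond, and the link between C7 and C9 is a double bond in the product. The product holds a ring of five atoms: S1, O4, C7, C9 and C6. Both formyl groups stay on C6 and the acetyl group stays on C7, and C6 is now a ring carbon with four single bonds. The formal charges are gone.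

How high is the barrier of this step? From which starting point is it counted, and how far does the number move with that choice? And what becomes of it when the structures stay as they are and the method for the energy changes?

An energy needs its terms. Here energies are given in electronic energy at ωB97M-V/def2-TZVP//B3LYP-D3(BJ)/def2-SVP in the gas phase and a barrier is counted from the separated molecules, unless something else is named. The climb to the saddle point comes to a barrier of 21.1 kcal/mol in electronic energy above the separated molecules at ωB97M-V/def2-TZVP//B3LYP-D3(BJ)/def2-SVP in the gas phase.

What about the other end of the count? On the reactant side the path begins at a minimum of its own, the complex of the two molecules. The same saddle point also carries a barrier of 27.0 kcal/mol in electronic energy above the complex of the two partners at ωB97M-V/def2-TZVP//B3LYP-D3(BJ)/def2-SVP in the gas phase.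

How far apart do the two starting points lie at the level of the geometries? Counted from the complex of the two partners the barrier in electronic energy at B3LYP-D3(BJ)/def2-SVP in the gas phase is 7.6 kcal/mol higher than counted from the separated molecules. The depth of the complex is no sharp number here: in a double-zeta basis close partners borrow each other's basis functions, and that lowers both the complex and the transition state by a few kcal/mol against the separated molecules.

What does a change of method do to the number? Keeping the structures of the saddle point and of the minima on both sides as B3LYP-D3(BJ)/def2-SVP gave them, the barrier in electronic energy above the separated molecules in the gas phase is 12.1 kcal/mol at B3LYP-D3(BJ)/def2-SVP, 16.3 kcal/mol at M06-2X/6-311+G(d,p), 21.6 kcal/mol at M06-2X/def2-TZVP, 17.6 kcal/mol at ωB97X-D/def2-SVP and 21.1 kcal/mol at ωB97M-V/def2-TZVP. Each method can also be set against the level of the geometries. On that comparison, going from B3LYP-D3(BJ)/def2-SVP to M06-2X/6-311+G(d,p)//B3LYP-D3(BJ)/def2-SVP, in electronic energy in the gas phase, raises the barrier, counted from the separated molecules, by 4.2 kcal/mol. Likewise, going from B3LYP-D3(BJ)/def2-SVP to M06-2X/def2-TZVP//B3LYP-D3(BJ)/def2-SVP, in electronic energy in the gas phase, raises the barrier, counted from the separated molecules, by 9.5 kcal/mol. In the same way, going from B3LYP-D3(BJ)/def2-SVP to ωB97X-D/def2-SVP//B3LYP-D3(BJ)/def2-SVP, in electronic energy in the gas phase, raises the barrier, counted from the separated molecules, by 5.5 kcal/mol.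

Where does the step lead, once the new ring is closed?

The step shows a -54.0 kcal/mol reaction energy in electronic energy between the minima at the two ends of the path at B3LYP-D3(BJ)/def2-SVP in the gas phase. The path shows a -46.8 kcal/mol reaction energy in electronic energy between the minima at the two ends of the path at ωB97M-V/def2-TZVP//B3LYP-D3(BJ)/def2-SVP in the gas phase.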